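The forecaster could see the structures, the bonds that change, the level and the medium. It could see no number of the calculation. I start from the same drawing: `c1ccc([C:2]2=[CH:7][CH:1]=[CH:5][C@@H:4]2[SiH3:3])cc1>>c1ccc([C:2]2=[CH:4][C@@H:5]([SiH3:3])[CH:1]=[CH:7]2)cc1`.

I read it atom by atom. The ring has five carbons. C4 is the saturated one, and it carries the silyl group. C4 is bonded to C2 and to C5. C2 carries the phenyl group. The drawn double bonds of the ring are C7-C2 and C5-C1. On the right, C5 carries the silyl group. So Si3-C5 forms and Si3-C4 breaks. C4-C2 rises to a double bond. C1-C7 rises to a double bond. C5-C1 drops to a single bond. C7-C2 drops to a single bond. The ring stays whole.

As drawn, from left to right, this step is a [1,5]-sigmatropic shift of a silyl group around a cyclopentadiene ring.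

What would someone reason from this alone? The forecaster pictured silicon bridging C4 and C5 at the transition state. It reasoned that silicon was large and polarisable. It reasoned that the bond from silicon to carbon was long and weak. It expected a silyl group to move around the ring more easily than a hydrogen or an alkyl group would. The forecaster thought the phenyl group on C2 was not directly involved. It reasoned that the contact of that group with the silyl group on C4 destabilised the reactant slightly. Silicon should stand roughly equidistant from C4 and C5. Both bonds should be stretched past a normal single bond. Neither should be fully broken. The forecaster expected the bond to C4 to be marginally shorter than the bond to C5. It expected a central transition state.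

Now I turn to the calculation. First the convention: unless something else is named, an energy here is an electronic energy at B3LYP-D3(BJ)/def2-TZVP on geometries from B3LYP-D3(BJ)/def2-SVP in the gas phase, and a barrier is counted from the reactant at its lowest located minimum.

How high is the climb? It comes out as a barrier of 14.3 kcal/mol in electronic energy above the reactant at its lowest located minimum at B3LYP-D3(BJ)/def2-TZVP//B3LYP-D3(BJ)/def2-SVP in the gas phase. The blind forecast of 15.0 kcal/mol for the barrier in electronic energy above the reactant at its lowest located minimum at B3LYP-D3(BJ)/def2-TZVP//B3LYP-D3(BJ)/def2-SVP in the gas phase lies 0.7 kcal/mol over the calculated value and counts as a hit.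

For the step as a whole I find a reaction energy of 1.3 kcal/mol in electronic energy between the separate, relaxed molecules of the two sides at B3LYP-D3(BJ)/def2-TZVP//B3LYP-D3(BJ)/def2-SVP in the gas phase. The path has a single stage.

Now the bond that breaks. The silicon starts with an Si3-C4 distance of 1.92 Å at the reactant end of the path. Next comes an Si3-C4 distance of 2.15 Å at the transition state. On this distance, the forecast of 2.24 Å for Si3-C4 is 0.09 Å longer than the calculated value and counts as a hit.

Now the bond that forms. The path ends with an Si3-C5 distance of 1.92 Å at the product end of the path. The saddle point shows an Si3-C5 distance of 2.14 Å at the transition state. The forecast of 2.27 Å for Si3-C5 is 0.13 Å longer than the calculated value and counts as a hit. Si3-C5 at the transition state, 2.14 Å, and Si3-C4, 2.15 Å, are about the same.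

Distances alone leave me short of the electrons. I want bond orders and charges. Charges are IAO charges and bond orders are Wiberg bond orders in the IAO basis, at B3LYP-D3(BJ)/def2-SVP. The two silicon contacts carry a bond order of 0.45 for Si3-C5 at the transition state and a bond order of 0.42 for Si3-C4. The ring has a bond order of 1.30 for C4-C2 and a bond order of 1.47 for C1-C7. Its other pair has a bond order of 1.32 for C5-C1 and a bond order of 1.37 for C7-C2.

I go through the atoms one at a time. For C4 I have a charge of -0.35 e on C4 at the reactant end of the path and a charge of -0.25 e on C4 at the transition state. For C5 I have a charge of -0.16 e on C5 at the reactant end of the path and a charge of -0.25 e on C5 at the transition state. For Si3 I have a charge of 0.65 e on Si3 at the reactant end of the path and a charge of 0.68 e on Si3 at the transition state.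

How far along are the two silicon bonds? Si3-C5 has covered 52% of the way to its product bond order, and Si3-C4 has covered 51% of the way to its product bond order. On average the two forming and breaking bonds stand at 52% of their change in bond order. On the position of the saddle point, the blind forecast that the transition state would be central holds: this is a central transition state.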